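`O=[C:5]=[CH:2]Cl.Fc1cc(F)cc([CH:6]=[O:8])c1`

On the ketene side of every member, C2 carries one hydrogen and the group that varies, and it is double-bonded to C5, which is double-bonded to oxygen. On the other side stands `[O:8]=[CH:6]c1cc(F)cc(F)c1`: C6 is the aldehyde carbon, double-bonded to O8 and bearing a hydrogen and a benzene ring with two fluorines. The ketenes are `O=[C:5]=[CH:2]Cl` in the chloro member, `O=[C:5]=[CH:2]Br` in the bromo member, `C[CH:2]=[C:5]=O` in the methyl member and `O=[C:5]=[CH:2]F` in the fluoro member. Three of them put a halogen on C2, and the methyl member puts a carbon there. The group that varies sits directly on an atom that gains a new bond, next to C5.

Which bonds change? The chloro member stands for all four: `O=[C:5]=[CH:2]Cl.Fc1cc(F)cc([CH:6]=[O:8])c1>>O=[C:5]1[C@@H:2](Cl)[C@@H:6](c2cc(F)cc(F)c2)[O:8]1`. C2-C6 forms, C5-O8 forms, C2-C5 drops to a single bond, and C6-O8 drops to a single bond. The product in each member is a lactone with a four-membered ring.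

What should the group on C2 do to the barrier? The forecaster reasoned that the aldehyde oxygen would attack C5 and that C2 would take on negative charge in the transition state. The methyl group was expected to push electrons toward C2 and to destabilise that charge, which should give the methyl member the highest barrier. A halogen on C2 should pull electrons away and make C5 a better target for the aldehyde oxygen. The forecaster thought that bromine and chlorine would stabilise the charge on C2 best, with bromine slightly better than chlorine. Fluorine was thought to give electrons back through its compact lone pairs, which would place the fluoro member between the chloro and the methyl member. The forecaster expected that the barriers would rise from the bromo member through the chloro and the fluoro member to the methyl member.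

For the energies that come, barriers are counted from the separated molecules; unless something else is named they are given in electronic energy, in the gas phase, at ωB97M-V/def2-TZVP//B3LYP-D3(BJ)/def2-SVP.

How high are the four barriers? The blind forecast that the barriers would rise in the order the bromo member, the chloro member, the fluoro member and the methyl member does not hold: in rising order of the barrier in electronic energy above the separated molecules at ωB97M-V/def2-TZVP//B3LYP-D3(BJ)/def2-SVP in the gas phase: the fluoro member, 13.3 kcal/mol; the chloro member, 19.1 kcal/mol; the bromo member, 20.6 kcal/mol; the methyl member, 24.3 kcal/mol. The four computed values span a range of 11.0 kcal/mol between the lowest and the highest value of the barrier in electronic energy above the separated molecules at ωB97M-V/def2-TZVP//B3LYP-D3(BJ)/def2-SVP in the gas phase in the series.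

Now the transition state itself: the bond orders are of Wiberg's kind, in the IAO basis and the charges are IAO charges, at B3LYP-D3(BJ)/def2-SVP. Where on the path does it stand? The transition state is early in all four members.

One question is how far C2-C6 has come. C2-C6 has covered 23% of the way to its product bond order at the transition state of the chloro member, and C2-C6 has covered 23% of the way to its product bond order at the transition state of the bromo member. Next, C2-C6 has covered 26% of the way to its product bond order at the transition state of the methyl member, and C2-C6 has covered 22% of the way to its product bond order at the transition state of the fluoro member.

The same question goes to C5-O8. The calculation finds that in rising order of the share of its change in bond order that C5-O8 has made at the transition state: the fluoro member, 39%; the chloro member, 46%, and the bromo member, 47%, and the methyl member, 47%, about the same. In the optimised geometries, in rising order of the length of C5-O8 at the transition state: the bromo member, 1.72 Å, and the chloro member, 1.72 Å, and the methyl member, 1.72 Å, about the same; the fluoro member, 1.80 Å. At the transition state of the chloro member, C2-C6 is less advanced than C5-O8. C5-O8 is further along than C2-C6 at the transition state of the bromo member, and C5-O8 is further along than C2-C6 at the transition state of the methyl member.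

How does the charge on C2 differ from member to member? In the calculation, in rising order of the charge on C2 at the transition state: the bromo member, -0.37 e; the chloro member, -0.32 e; the methyl member, -0.26 e; the fluoro member, -0.01 e. Does that charge go along with the barrier?

Among the four members, in four of the six pairs that differ in both, the lower barrier in electronic energy above the separated molecules at ωB97M-V/def2-TZVP//B3LYP-D3(BJ)/def2-SVP in the gas phase goes with the less negative charge on C2 at the transition state, in the other two with the more negative: the two do not go one way together.

Now the reaction energies. By the calculation, in rising order of the reaction energy in electronic energy between the separate, relaxed molecules of the two sides at ωB97M-V/def2-TZVP//B3LYP-D3(BJ)/def2-SVP in the gas phase: the fluoro member, -41.6 kcal/mol; the chloro member, -34.8 kcal/mol; the bromo member, -33.4 kcal/mol, and the methyl member, -32.5 kcal/mol, about the same. Does the reaction energy go along with the barrier here?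

Among the four members, in every pair that differs in both, the lower barrier in electronic energy above the separated molecules at ωB97M-V/def2-TZVP//B3LYP-D3(BJ)/def2-SVP in the gas phase goes with the lower reaction energy between the separate, relaxed molecules of the two sides; in one further pair the barrier differs though the reaction energy does not.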